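`[CH:7]#[N+:8][NH-:5].C/[CH:2]=[CH:1]\CO>>C[C@H:2]1[CH:7]=[N:8][NH:5][C@H:1]1CO`

`[CH:7]#[N+:8][NH-:5].C/[CH:2]=[CH:1]\C#N>>C[C@H:2]1[CH:7]=[N:8][NH:5][C@H:1]1C#N`

One class holds both reactions shown: taken from left to right as drawn, either one is a 1,3-dipolar cycloaddition of a nitrile imine to an alkene.

The single change between the two structures is the group on C1: a hydroxymethyl group in the hydroxymethyl member, a cyano group in the cyano member. On the left-hand side of each reaction stand two separate molecules: the nitrile imine, with its chain of C7, N8 and N5, and an alkene with its double bond between C1 and C2. On the right-hand side stands one molecule, with a five-membered ring of C1, C2, C7, N8 and N5. In both members, C7-C2 and N5-C1 are the two new bonds of the right-hand side. C2-C1 drops to a single bond; C7-N8 is drawn triple on the left-hand side and double on the right-hand side; and the formal charges on N8 and N5 are gone. On both sides of each reaction, the changed group is attached directly to C1, an atom whose bonds change.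

Which member has the lower, that is the more negative, reaction energy is said only for differences above 1.0 kcal/mol; neither kind of energy has structures of its own: structures and harmonic frequencies are those of B3LYP-D3(BJ)/def2-SVP; a reaction energy is, for both members, the difference between the separate, relaxed molecules of the two sides, left-hand side subtracted from right-hand side; neither the level nor the medium changes: each number is a reaction energy at B3LYP-D3(BJ)/def2-SVP in the gas phase; free energy is meant at 298.15 K, with each molecule as an ideal gas at 1 atm; a product that is one molecule has less free motion than the two reactants had, and only the free energy counts that loss of entropy. The hydroxymethyl member has a reaction energy of -65.9 kcal/mol in electronic energy, the cyano member one of -56.2 kcal/mol: the hydroxymethyl member is lower in reaction energy by 9.7 kcal/mol. In free energy the hydroxymethyl member shows a reaction energy of -46.3 kcal/mol, the cyano member one of -37.6 kcal/mol, so that the hydroxymethyl member lies 8.7 kcal/mol lower. The cyano member's reaction energy less the hydroxymethyl member's equals the energy of an exchange on paper, in which the cyano member's reaction runs forwards and the hydroxymethyl member's backwards. Between electronic energy and free energy the shifts in reaction energy are +19.6 kcal/mol for the hydroxymethyl member, +18.6 kcal/mol for the cyano member; that takes the difference from +9.7 kcal/mol to +8.7 kcal/mol: a change of 1.0 kcal/mol. The count for this class covers 178 pairs built from 213 reactions: signs aside, the median is 19.4 kcal/mol for a reaction energy's shift and 0.4 kcal/mol for a difference's change, and 0.8 kcal/mol bounds the change in eight pairs out of ten; for the 123 pairs that can be ranked in electronic energy, the ranking in free energy is the same in 113, reversed in none and too close to call in 10; this pair is one of the pairs counted for the class. Given a further pair from this class, estimate the difference in free energy by the one in electronic energy; eight times out of ten the two lie within 0.8 kcal/mol; the ranking is kept in 113 of 123 ranked pairs; one reaction energy alone shifts by 19.4 kcal/mol in the median, at least double the 0.4 kcal/mol of a difference; agreement between the two settings is counted; the accuracy of the harmonic treatment is a separate matter. Carried over unchanged, this pair's difference would be off by 1.0 kcal/mol, outside the 0.8 kcal/mol allowed; and the hydroxymethyl member keeps the lower reaction energy from electronic energy to free energy.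

How often such an estimate holds was counted on some computed cases of the class; for further cases it may hold less often.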